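`CC(C)(C)[CH:1]=[C:5]=O.O=[C:7]=[CH:3]Cl`

A tert-butyl group and one hydrogen sit on C1, and a chlorine atom and one hydrogen sit on C3, in the reaction `CC(C)(C)[CH:1]=[C:5]=O.O=[C:7]=[CH:3]Cl>>CC(C)(C)[C@H:1]1[C:5](=O)[C@H:3](Cl)[C:7]1=O`. Both partners are ketenes. In one, C1 is the substituted end of the cumulated unit: it is doubly bonded to C5, and C5 is doubly bonded to an oxygen. In the other, C3 is the substituted end, doubly bonded to C7, and C7 is doubly bonded to an oxygen. C5 and C7 carry no hydrogen: each has only its oxygen and its one carbon neighbour. All atoms of both partners reappear in the single product, and no atom in any of the three structures bears a formal charge. In that product C1 is joined to C7 and C5 is joined to C3, and the old links C1-C5 and C3-C7 remain, so the four carbons close a four-membered ring running C1, C5, C3, C7. Two bonds form, C1-C7 and C5-C3, and each joins the substituted carbon of one partner to the central carbon of the other. C1-C5 drops to a single bond, and C3-C7 drops to a single bond. The carbon-oxygen double bonds at C5 and C7 stay as drawn, so the ring bears two ketone groups, and these stand on ring carbons that are not bonded to each other. The tert-butyl group on C1 and the chlorine on C3 likewise stand on ring carbons with no bond between them. The product is drawn with a defined configuration at C1 and at C3. How high is the barrier to this joining of the two partners? No structure was relaxed in a solvent: each number there rests on single points at the gas-phase geometries and is set against the gas phase; energies are electronic, at B3LYP-D3(BJ)/def2-SVP, the barrier counted from the complex of the two partners; 0.5 kcal/mol or less counts as about the same. For this step the calculation arrives at a barrier of 12.3 kcal/mol in the gas phase. In acetonitrile the conductor-like model lowers the barrier by 9.4 kcal/mol and SMD lowers it by 9.8 kcal/mol. In toluene the conductor-like model lowers the barrier by 4.9 kcal/mol and SMD lowers it by 4.5 kcal/mol. Acetonitrile leaves the barrier 4.5 kcal/mol below where toluene leaves it, both in the conductor-like model. By charge is meant the IAO charge. The labelled atoms are the four carbons C1, C5, C3 and C7, of which C1 bears the tert-butyl group, C3 the chlorine, and C5 and C7 the oxygens, and at them C1-C7 and C5-C3 form and C1-C5 and C3-C7 drop to single bonds. Signs aside, the labelled atoms bear 0.17 e less charge at the transition state than at the reactant end of the path. In every 100 steps computed alike whose labelled atoms bear over 0.10 e less charge, signs aside, at the transition state, acetonitrile in the conductor-like model lowers the barrier in 31, raises it in 33 and leaves it about the same in 36: this step belongs to the 31 with the lower barrier; in SMD acetonitrile lowers this step's barrier.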